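`[CH2:8]=[O+:6][O-:1].CN(C)C(=O)[CH:4]=[CH2:3]>>CN(C)C(=O)[C@H:4]1[O:1][O:6][CH2:8][CH2:3]1`

`[CH2:8]=[O+:6][O-:1].c1coc([CH:4]=[CH2:3])c1>>c1coc([C@H:4]2[O:1][O:6][CH2:8][CH2:3]2)c1`

One class holds both reactions shown: taken from left to right as drawn, either one is a 1,3-dipolar cycloaddition of a carbonyl oxide to an alkene.

Single change between the two: the group on C4, dimethylcarbamoyl in the dimethylcarbamoyl member, 2-furyl in the 2-furyl member. Left-hand side, both members: the carbonyl oxide, with C8 doubly bonded to O6, a formal positive charge on O6 and a formal negative charge on the terminal O1, plus an alkene with C3 as its methylene end and C4 as the end that bears the group. Right-hand side, both members: one neutral molecule built on a ring of five atoms, two oxygens and three carbons. New on the right are C8-C3 and O1-C4, and the ring runs C4, O1, O6, C8, C3 and back to C4. Gone: no pair of bonded atoms comes apart, but C8-O6 drops to a single bond and C3-C4 drops to a single bond. Now the group's place. It sits directly on C4, an atom whose bonds change: an alkene carbon on the left, a ring carbon bonded to O1 and C3 on the right. The dimethylcarbamoyl group joins C4 through its carbonyl carbon, the 2-furyl group through the furan carbon next to the furan oxygen. On the right, both groups stay outside the new ring.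

Gas phase and electronic energy are common to the four reaction energies; the four numbers rest on the structures optimised at B3LYP-D3(BJ)/def2-SVP; two reaction energies within 1.0 kcal/mol of each other are too close to call; otherwise the more negative one is named as the lower; for both members the reaction energy is taken between the separate, relaxed molecules of the two sides, right-hand side less left-hand side.

The dimethylcarbamoyl member has a reaction energy of -64.2 kcal/mol at B3LYP/def2-SVP, the 2-furyl member one of -58.8 kcal/mol: a difference of 5.4 kcal/mol, and the dimethylcarbamoyl member lies lower.

At B3LYP-D3(BJ)/def2-SVP the dimethylcarbamoyl member shows a reaction energy of -68.8 kcal/mol, the 2-furyl member one of -62.8 kcal/mol; the dimethylcarbamoyl member's reaction energy is the lower of the two, by 6.0 kcal/mol.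

Subtracting the dimethylcarbamoyl member's reaction energy from the 2-furyl member's gives the energy of a formal exchange: the 2-furyl member's reaction forwards, the dimethylcarbamoyl member's backwards.

As the level changes, the dimethylcarbamoyl member's reaction energy shifts by -4.6 kcal/mol, the 2-furyl member's by -4.0 kcal/mol: the difference goes from +5.4 kcal/mol to +6.0 kcal/mol, a change of 0.6 kcal/mol.

From 175 reactions of this class 196 pairs were formed and counted: 0.3 kcal/mol is the median size of a difference's change, 5.0 kcal/mol that of a reaction energy's shift; in eight pairs out of ten the change is 0.7 kcal/mol or less; ranking is possible at B3LYP/def2-SVP for 127 pairs: at B3LYP-D3(BJ)/def2-SVP the ranking comes out the same in 123, opposite in none, too close to call in 4; this pair was itself counted for the class.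

In the case of one more pair from this class, the difference at B3LYP/def2-SVP serves as the estimate at B3LYP-D3(BJ)/def2-SVP, to within 0.7 kcal/mol eight times out of ten; the lower member stays the lower in 123 of 127 pairs that can be ranked; for a single reaction energy the median shift is 5.0 kcal/mol: at least twice a difference's 0.3 kcal/mol; what is measured is the change of level, not the error of either level.

The rule, applied to this pair, misses by 0.6 kcal/mol, within the 0.7 kcal/mol allowed; at B3LYP/def2-SVP as at B3LYP-D3(BJ)/def2-SVP, the lower reaction energy belongs to the dimethylcarbamoyl member.

How often such an estimate holds was counted on some computed cases of the class; for further cases it may hold less often.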